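In `COC(C)(C)[CH:7]=[O+:3][BH-:6](C)C>>COC(C)(C)[CH2:7][O:3][B:6](C)C` the bond to make is H6-C7 and the bond to break is B6-H6. As drawn, from left to right, this step is a hydride shift from boron to carbon in the Lewis adduct of a borane and a carbonyl compound. Reading the drawing: C7 carries one hydrogen in the reactant and two in the product, and it is joined to the carbon with the methoxy group and two methyl groups. B6 holds two methyl groups on both sides of the arrow. O3 stays attached to C7 and to B6 throughout. C7-O3 is drawn double on the left and drops to a single bond on the right. The formal plus on O3 and the formal minus on B6 are gone in the product.

Geometries: the saddle point and the minima on both sides were optimised at B3LYP-D3(BJ)/def2-SVP in gas phase, and every other level below is a single point on those geometries. Open for me: how high is the saddle point for taking H6 from B6 over to C7, what is the energy of the whole step, and how far do those two numbers differ from level to level?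

Start with the geometry's own level. What follows is electronic energy at B3LYP-D3(BJ)/def2-SVP in the gas phase, with each barrier counted from the reactant at its lowest located minimum, wherever nothing else is named. The calculation finds a barrier that comes to 12.2 kcal/mol above the reactant at its lowest located minimum, in electronic energy at B3LYP-D3(BJ)/def2-SVP in the gas phase. For the whole step, it comes out with a -46.1 kcal/mol reaction energy between the reactant and the product, each at its lowest located minimum, in electronic energy at B3LYP-D3(BJ)/def2-SVP in the gas phase.

Next stop is another single point on those geometries, and it gives a barrier that comes to 14.1 kcal/mol above the reactant at its lowest located minimum, in electronic energy at B3LYP/def2-SVP//B3LYP-D3(BJ)/def2-SVP in the gas phase. The step as a whole then shows a -45.9 kcal/mol reaction energy between the reactant and the product, each at its lowest located minimum, in electronic energy at B3LYP/def2-SVP//B3LYP-D3(BJ)/def2-SVP in the gas phase. Set against B3LYP-D3(BJ)/def2-SVP, B3LYP/def2-SVP//B3LYP-D3(BJ)/def2-SVP raises the barrier, counted from the reactant at its lowest located minimum, by 1.9 kcal/mol; both barriers are in electronic energy in the gas phase.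

Now the other functional, with two basis sets in turn. Here the saddle point lies at a barrier that comes to 11.7 kcal/mol above the reactant at its lowest located minimum, in electronic energy at M06-2X/6-31G(d)//B3LYP-D3(BJ)/def2-SVP in the gas phase. Reactant to product, the entry is a -48.3 kcal/mol reaction energy between the reactant and the product, each at its lowest located minimum, in electronic energy at M06-2X/6-31G(d)//B3LYP-D3(BJ)/def2-SVP in the gas phase. Set against B3LYP-D3(BJ)/def2-SVP, M06-2X/6-31G(d)//B3LYP-D3(BJ)/def2-SVP moves the barrier, counted from the reactant at its lowest located minimum, by 0.5 kcal/mol: the two values count as about the same; both barriers are in electronic energy in the gas phase.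

Last comes the second basis set, and on those geometries the saddle point lies at a barrier that comes to 11.4 kcal/mol above the reactant at its lowest located minimum, in electronic energy at M06-2X/def2-TZVP//B3LYP-D3(BJ)/def2-SVP in the gas phase. For the full step I note a -48.4 kcal/mol reaction energy between the reactant and the product, each at its lowest located minimum, in electronic energy at M06-2X/def2-TZVP//B3LYP-D3(BJ)/def2-SVP in the gas phase. Set against B3LYP-D3(BJ)/def2-SVP, M06-2X/def2-TZVP//B3LYP-D3(BJ)/def2-SVP moves the barrier, counted from the reactant at its lowest located minimum, by 0.8 kcal/mol: the two values count as about the same; both barriers are in electronic energy in the gas phase.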